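Every path here starts from the same two molecules. One is `CC(=O)/[CH:7]=[N+:8](\C)[CH2-:6]`: C6 is a methylene end with a formal negative charge, N8 carries a formal positive charge and a methyl group, and C7, joined to N8 by a double bond, carries the acetyl group. The other is `C/[CH:2]=[CH:3]\[N+](=O)[O-]`: C2 carries a methyl group, C3 carries the nitro group, and these two carbons share a double bond. Each end of the chain C6, N8, C7 has to find one carbon of that double bond, and N8 stays in the middle. Every product drawn is a five-membered ring with one nitrogen.

That leaves two ways to pair the atoms. In path 4, `CC(=O)/[CH:7]=[N+:8](\C)[CH2-:6].C/[CH:2]=[CH:3]\[N+](=O)[O-]>>CC(=O)[C@@H:7]1[N:8](C)[CH2:6][C@@H:2](C)[C@H:3]1[N+](=O)[O-]`, C7-C3 and C6-C2 form, and the carbon with the nitro group ends up next to the carbon with the acetyl group. Path 3, `CC(=O)/[CH:7]=[N+:8](\C)[CH2-:6].C/[CH:2]=[CH:3]\[N+](=O)[O-]>>CC(=O)[C@@H:7]1[N:8](C)[CH2:6][C@H:2](C)[C@@H:3]1[N+](=O)[O-]`, makes the same two bonds. In path 2, `CC(=O)/[CH:7]=[N+:8](\C)[CH2-:6].C/[CH:2]=[CH:3]\[N+](=O)[O-]>>CC(=O)[C@@H:7]1[N:8](C)[CH2:6][C@@H:3]([N+](=O)[O-])[C@H:2]1C`, C7-C2 and C6-C3 form, and the carbon with the methyl group ends up next to the carbon with the acetyl group. Path 1, `CC(=O)/[CH:7]=[N+:8](\C)[CH2-:6].C/[CH:2]=[CH:3]\[N+](=O)[O-]>>CC(=O)[C@H:7]1[N:8](C)[CH2:6][C@@H:3]([N+](=O)[O-])[C@H:2]1C`, makes this same pair of bonds. Within each pair the paths go by different names, with the nitro group as the reference group on the alkene: path 4 and path 2 run through an exo transition state, path 3 and path 1 through an endo one. On all four, C2-C3 and C7-N8 each drop to a single bond.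

Four products, then, and three things stay open. How far have the new bonds come at each transition state? What barrier does each path have? And how do the two new bonds of one structure compare with each other?

Take the bonds path by path. By bond order is meant the Wiberg bond order in the IAO basis, at B3LYP-D3(BJ)/def2-SVP.

Path 4 comes with 2.70 Å for C7-C3 and 2.35 Å for C6-C2 at the transition state of path 4. C7-C3 has covered 9% of the way to its product bond order, and C6-C2 has covered 22% of the way to its product bond order.

Path 2 comes with 2.31 Å for C7-C2 and 2.39 Å for C6-C3 at the transition state of path 2. C7-C2 has covered 29% of the way to its product bond order, and C6-C3 has covered 23% of the way to its product bond order.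

Path 1 comes with 2.30 Å for C7-C2 and 2.38 Å for C6-C3 at the transition state of path 1. C7-C2 has covered 34% of the way to its product bond order, and C6-C3 has covered 24% of the way to its product bond order.

Path 3 comes with 2.68 Å for C7-C3 and 2.27 Å for C6-C2 at the transition state of path 3. C7-C3 has covered 11% of the way to its product bond order, and C6-C2 has covered 28% of the way to its product bond order.

What barrier does each path have? The level is ωB97M-V/def2-TZVP//B3LYP-D3(BJ)/def2-SVP in the gas phase, the energies are given in electronic energy and a barrier is counted from the separated molecules, unless something else is named. Path 4 has a -2.8 kcal/mol barrier in electronic energy above the separated molecules at ωB97M-V/def2-TZVP//B3LYP-D3(BJ)/def2-SVP in the gas phase on path 4. Path 2 has a -2.3 kcal/mol barrier in electronic energy above the separated molecules at ωB97M-V/def2-TZVP//B3LYP-D3(BJ)/def2-SVP in the gas phase on path 2. Path 1 has a -2.4 kcal/mol barrier in electronic energy above the separated molecules at ωB97M-V/def2-TZVP//B3LYP-D3(BJ)/def2-SVP in the gas phase on path 1. Path 3 has a -1.6 kcal/mol barrier in electronic energy above the separated molecules at ωB97M-V/def2-TZVP//B3LYP-D3(BJ)/def2-SVP in the gas phase on path 3.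

Path 4 and path 1 are the two to set side by side: the barrier in electronic energy above the separated molecules at ωB97M-V/def2-TZVP//B3LYP-D3(BJ)/def2-SVP in the gas phase of path 1 and that of path 4 lie 0.4 kcal/mol apart, which counts as about the same. Path 4 and path 1 lie too close to name a winner. Path 2 goes beside each of them in turn. The barrier in electronic energy above the separated molecules at ωB97M-V/def2-TZVP//B3LYP-D3(BJ)/def2-SVP in the gas phase on path 4, -2.8 kcal/mol, and that on path 2, -2.3 kcal/mol, are about the same. The barrier in electronic energy above the separated molecules at ωB97M-V/def2-TZVP//B3LYP-D3(BJ)/def2-SVP in the gas phase on path 2, -2.3 kcal/mol, and that on path 1, -2.4 kcal/mol, are about the same. Path 3 goes beside path 4 as well: the barrier in electronic energy above the separated molecules at ωB97M-V/def2-TZVP//B3LYP-D3(BJ)/def2-SVP in the gas phase on path 3, -1.6 kcal/mol, is higher than that on path 4, -2.8 kcal/mol.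

What sets the transition states apart? Start with the two new bonds inside each structure. Where the nitro carbon meets the acetyl carbon, C6-C2 at the transition state of path 4, 2.35 Å, is shorter than C7-C3, 2.70 Å, and C7-C3 at the transition state of path 3, 2.68 Å, is longer than C6-C2, 2.27 Å. At the transition state of path 3, C7-C3 is less advanced than C6-C2. Where the methyl carbon meets the acetyl carbon, C6-C3 at the transition state of path 2, 2.39 Å, is longer than C7-C2, 2.31 Å, and C6-C3 at the transition state of path 1, 2.38 Å, is longer than C7-C2, 2.30 Å.

Where do the four stand along the way from the two molecules to the ring? The transition state is early in all four paths.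

And how do the four products compare? In rising order of the reaction energy in electronic energy between the separate, relaxed molecules of the two sides at ωB97M-V/def2-TZVP//B3LYP-D3(BJ)/def2-SVP in the gas phase: path 2, -64.1 kcal/mol, and path 4, -64.1 kcal/mol, about the same; path 3, -61.6 kcal/mol, and path 1, -61.5 kcal/mol, about the same.

A second set of barriers remains. Path 4 has a -8.3 kcal/mol barrier in electronic energy above the separated molecules at B3LYP-D3(BJ)/def2-SVP in the gas phase on path 4. Path 2 has a -5.7 kcal/mol barrier in electronic energy above the separated molecules at B3LYP-D3(BJ)/def2-SVP in the gas phase on path 2. Path 1 has a -6.0 kcal/mol barrier in electronic energy above the separated molecules at B3LYP-D3(BJ)/def2-SVP in the gas phase on path 1. Path 3 has a -7.4 kcal/mol barrier in electronic energy above the separated molecules at B3LYP-D3(BJ)/def2-SVP in the gas phase on path 3.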